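The forecaster thought of a reactive dipole meeting a plain alkyne as soon as the two structures came up. The step as drawn is `CCC[C:3]#[N+:2][S-:9].CC(C)(C)[C:6]#[CH:4]>>CCC[c:3]1[n:2][s:9][c:6](C(C)(C)C)[cH:4]1`. As drawn, from left to right, this step is a 1,3-dipolar cycloaddition of a nitrile sulfide to an alkyne. Partner A is `CCC[C:3]#[N+:2][S-:9]`, which bears N2, C3 and S9, and partner B is `[CH:4]#[C:6]C(C)(C)C`, which bears C4 and C6.

What can be read off the drawing alone? In partner A, N2 stands between C3 and S9, with a formal positive charge on N2 and a formal negative charge on S9. The propyl chain is attached to C3. In partner B, the triple bond joins C4, which carries the hydrogen, to C6, which carries the tert-butyl group. Two bonds form, C3-C4 and S9-C6. The product on the right has a five-membered ring.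

How high should the barrier be? The forecaster judged the nitrile sulfide a very soft dipole and expected a low barrier from that. It thought the tert-butyl group only a weak activator of the alkyne. It reasoned that the reactive dipole would have to supply the ease of the addition.

How long should the two forming bonds be at the transition state? The forecaster reasoned that the large sulfur atom would make S9-C6 much longer than C3-C4. It also expected the tert-butyl group on C6 to push the sulfur end further out. It judged the terminal carbon C4 the better partner for C3.

What should the transition state look like? The forecaster argued that two strong new bonds would make the step strongly exothermic. It concluded that such a step with a low barrier would have an early transition state, with both partners only slightly bent.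

Now the calculation, and to begin with the kind of point it locates. The saddle point between the two sides carries a single imaginary frequency of 364i cm-1, and the path has a single stage.

How long are the forming bonds at that point? The optimised structure has C3-C4 measuring 2.23 Å at the transition state. The forecast of 2.25 Å for C3-C4 was 0.02 Å too long, which counts as a hit.

The sulfur end is the next question. The other new bond appears as S9-C6 measuring 2.98 Å. The forecast of 2.55 Å for S9-C6 was 0.43 Å too short. For scale, the product has C3-C4 measuring 1.44 Å at the product end of the path and S9-C6 measuring 1.74 Å.

Which motion carries the atoms across the saddle point? C3-C4 makes up 85% of the stretching of the two forming bonds in the imaginary mode, and S9-C6 makes up 15% of the stretching of the two forming bonds in the imaginary mode.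

How far have the bonds come? By bond order is meant the Wiberg bond order in the IAO basis, by charge the IAO charge, at B3LYP-D3(BJ)/def2-SVP. The saddle point has a bond order of 0.25 for C3-C4 at the transition state and a bond order of 0.18 for S9-C6. The two triple bonds of the drawing stand at a bond order of 2.22 for C3-N2 and a bond order of 2.62 for C4-C6. In terms of progress, C3-C4 has made 20% of its change in bond order, and S9-C6 has made 15% of its change in bond order. On average the two forming bonds stand at 18% of their change in bond order. The blind forecast that the transition state would be early holds: this is an early transition state.

Does charge pass between the partners on the way there? The saddle point has a net charge of 0.02 e on partner A at the transition state and a net charge of -0.02 e on partner B at the transition state.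

And the frontier orbitals of the two molecules? Partner A has the HOMO of partner A at -5.7 eV at B3LYP-D3(BJ)/def2-SVP and the LUMO of partner A at -0.2 eV at B3LYP-D3(BJ)/def2-SVP. Partner B has the HOMO of partner B at -7.3 eV at B3LYP-D3(BJ)/def2-SVP and the LUMO of partner B at 1.3 eV at B3LYP-D3(BJ)/def2-SVP. Across the pair, the gap from the HOMO of partner A to the LUMO of partner B at B3LYP-D3(BJ)/def2-SVP, 7.0 eV, and the gap from the HOMO of partner B to the LUMO of partner A at B3LYP-D3(BJ)/def2-SVP, 7.0 eV, are about the same.

The energies remain, and their terms have to be fixed. Unless something else is named, an energy here is an electronic energy at ωB97M-V/def2-TZVP on geometries from B3LYP-D3(BJ)/def2-SVP in the gas phase, and a barrier is counted from the separated molecules.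

What does it cost to bend each partner into its saddle-point shape? The electronic distortion energy of partner B at B3LYP-D3(BJ)/def2-SVP in the gas phase, 8.1 kcal/mol, is smaller than that of partner A, 11.7 kcal/mol. Against that cost stands an electronic interaction energy of -14.2 kcal/mol between the two distorted partners at the transition state at B3LYP-D3(BJ)/def2-SVP in the gas phase. The 11.7 kcal/mol of electronic energy to distort partner A, the 8.1 kcal/mol of electronic energy to distort partner B and the electronic interaction energy of -14.2 kcal/mol between them add up to the barrier of 5.6 kcal/mol in electronic energy above the separated molecules at B3LYP-D3(BJ)/def2-SVP in the gas phase.

What does the whole step release? From one side of the drawing to the other, the calculation has a reaction energy of -84.6 kcal/mol in electronic energy between the separate, relaxed molecules of the two sides at ωB97M-V/def2-TZVP//B3LYP-D3(BJ)/def2-SVP in the gas phase.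

How high, then, is the climb to the saddle point? The answer is a barrier in electronic energy above the separated molecules at ωB97M-V/def2-TZVP//B3LYP-D3(BJ)/def2-SVP in the gas phase that comes to 11.1 kcal/mol. The blind forecast of 10.0 kcal/mol for the barrier in electronic energy above the separated molecules at ωB97M-V/def2-TZVP//B3LYP-D3(BJ)/def2-SVP in the gas phase was 1.1 kcal/mol too low, which counts as a hit.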